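Let us start with what all four paths share. On the board stand the same two molecules each time: the diene `Cl[C:7]([CH:4]=[CH2:2])=[CH2:6]`, with chlorine on C7 and its two methylene termini at C2 and C6, and the aldehyde `Fc1cc(F)cc(C[CH:5]=[O:8])c1`, whose carbonyl joins C5 to O8 and whose C5 carries a methylene linked to a difluorophenyl ring. Whichever way we draw it, two new bonds form, one to C5 and one to O8, and a six-membered ring closes that holds C2, C4, C7, C6, C5 and O8. C5-O8 drops to a single bond, C2-C4 and C7-C6 drop to single bonds, and C4-C7 rises to a double bond.

Now the fork. There are two ways to pair the diene termini with the carbonyl atoms. In the para pairing, C2-C5 and C6-O8 form; in the meta pairing, C6-C5 and C2-O8 form. Each pairing goes under two names, exo and endo, with the same bonds made. That puts four drawings on the board: exo para gives `Fc1cc(F)cc(C[C@H:5]2[CH2:2][CH:4]=[C:7](Cl)[CH2:6][O:8]2)c1`, endo para gives `Fc1cc(F)cc(C[C@@H:5]2[CH2:2][CH:4]=[C:7](Cl)[CH2:6][O:8]2)c1`, exo meta gives `Fc1cc(F)cc(C[C@@H:5]2[CH2:6][C:7](Cl)=[CH:4][CH2:2][O:8]2)c1`, and endo meta gives `Fc1cc(F)cc(C[C@H:5]2[CH2:6][C:7](Cl)=[CH:4][CH2:2][O:8]2)c1`. Within each pairing the exo and endo drawings are mirror images, and the hand drawn is arbitrary: each path gives both enantiomers. In the para products, C6 links the ring oxygen to the chlorine-bearing C7; in the meta products, C6 links C7 to C5.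

What do we want to know? How long are the two new bonds at each saddle point? How high is each barrier from the common start? Does the pairing of the termini count for anything, does the exo or endo name, and which new bond has come further?

A word on terms: by bond order is meant the Wiberg bond order in the IAO basis, by charge the IAO charge, at B3LYP-D3(BJ)/def2-SVP. What follows is electronic energy at ωB97M-V/def2-TZVP on geometries from B3LYP-D3(BJ)/def2-SVP in the gas phase, with each barrier counted from the separated molecules, wherever nothing else is named.

At each saddle point the reacting atoms form a ring of six atoms. Take the para pairing in its exo form. The optimised structure has C2-C5 at 2.06 Å and C6-O8 at 2.03 Å at the transition state of the exo para path. This path has a 25.7 kcal/mol barrier in electronic energy above the separated molecules at ωB97M-V/def2-TZVP//B3LYP-D3(BJ)/def2-SVP in the gas phase on the exo para path.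

Now the meta pairing, again exo. Here the calculation locates C6-C5 at 2.02 Å and C2-O8 at 2.08 Å at the transition state of the exo meta path. This path comes to a 22.9 kcal/mol barrier in electronic energy above the separated molecules at ωB97M-V/def2-TZVP//B3LYP-D3(BJ)/def2-SVP in the gas phase on the exo meta path.

We keep the meta bonds and turn to the endo form. The saddle point shows C6-C5 at 2.00 Å and C2-O8 at 2.09 Å at the transition state of the endo meta path. This path has a 23.8 kcal/mol barrier in electronic energy above the separated molecules at ωB97M-V/def2-TZVP//B3LYP-D3(BJ)/def2-SVP in the gas phase on the endo meta path.

Back to the para bonds, this time endo. The computed structure has C2-C5 at 2.05 Å and C6-O8 at 2.03 Å at the transition state of the endo para path. This path shows a 24.5 kcal/mol barrier in electronic energy above the separated molecules at ωB97M-V/def2-TZVP//B3LYP-D3(BJ)/def2-SVP in the gas phase on the endo para path.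

Let us set the two meta paths side by side. The barrier in electronic energy above the separated molecules at ωB97M-V/def2-TZVP//B3LYP-D3(BJ)/def2-SVP in the gas phase of the exo meta path and that of the endo meta path lie 0.9 kcal/mol apart, which counts as about the same. The exo meta path and the endo meta path lie too close to name a winner.

What about the pairing of the termini? Within the exo pair, the barrier in electronic energy above the separated molecules at ωB97M-V/def2-TZVP//B3LYP-D3(BJ)/def2-SVP in the gas phase on the exo meta path, 22.9 kcal/mol, is lower than that on the exo para path, 25.7 kcal/mol. Within the endo pair, the barrier in electronic energy above the separated molecules at ωB97M-V/def2-TZVP//B3LYP-D3(BJ)/def2-SVP in the gas phase on the endo meta path, 23.8 kcal/mol, and that on the endo para path, 24.5 kcal/mol, are about the same. And the two para paths? Here the barrier in electronic energy above the separated molecules at ωB97M-V/def2-TZVP//B3LYP-D3(BJ)/def2-SVP in the gas phase on the endo para path, 24.5 kcal/mol, is lower than that on the exo para path, 25.7 kcal/mol. Across all four we have a range of 2.8 kcal/mol between the lowest and the highest value of the barrier in electronic energy above the separated molecules at ωB97M-V/def2-TZVP//B3LYP-D3(BJ)/def2-SVP in the gas phase in the series.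

Where on the path do the saddle points stand? In the calculation, the transition state is central in all four paths. Which new bond has come further on the meta paths? For the exo form, at the transition state of the exo meta path, C2-O8 is less advanced than C6-C5. For the endo form, C6-C5 is further along than C2-O8 at the transition state of the endo meta path.

What separates the two sides of the reaction on each path? We list them: in rising order of the reaction energy in electronic energy between the separate, relaxed molecules of the two sides at ωB97M-V/def2-TZVP//B3LYP-D3(BJ)/def2-SVP in the gas phase: the endo meta path, -30.5 kcal/mol, and the exo meta path, -30.3 kcal/mol, and the endo para path, -30.0 kcal/mol, and the exo para path, -29.9 kcal/mol, about the same. Within each pairing, the small gap between the exo and endo reaction energies can only come from the conformers computed.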